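Bonds to account for in `C[c:4]1nc[cH:1][n:6][n:9]1.CO[C:7]#[C:8]C>>CO[c:7]1[c:4](C)nc[cH:1][c:8]1C.[N:6]#[N:9]`: C4-C7 and C1-C8 form, C4-N9 and N6-C1 break.

As drawn, from left to right, this step is a Diels-Alder reaction of a triazine or pyridazine with an alkyne in which dinitrogen leaves in the same kinetic step.

From the saddle point the path followed at this level leads down to the aromatic ring and dinitrogen and passes the bicyclic adduct's geometry without stopping at a minimum.

Notes on the drawing, for later. The triazine has a six-membered ring with three nitrogens, and N6 and N9 are bonded to each other. C4 and C1 stand opposite each other in that ring, with N9 and N6 on one side and an unlabelled nitrogen and an unlabelled carbon on the other. C4 carries a methyl group and lies between N9 and the unlabelled nitrogen. C1 carries a hydrogen and is bonded to N6. The alkyne has a methoxy group on C7 and a methyl group on C8, with C7-C8 as its triple bond. N6 and N9 leave as dinitrogen, with N9-N6 as its triple bond. C7 and C8 take their place in the new six-membered ring, a pyridine, where C7-C8 is a ring bond. In that pyridine, C7 with its methoxy group stands between C4 and C8, each with its methyl group, and the one ring nitrogen is bonded to C4.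

All barriers rest on electronic energies from B3LYP-D3(BJ)/def2-SVP; the zero of every barrier is the separated molecules; the geometries are those optimised in the gas phase, and a solvent model enters by single-point energies on them.

This step's barrier stands at 21.8 kcal/mol in a conductor-like polarizable continuum model of acetonitrile and at 22.8 kcal/mol in the SMD (solvation model based on density) continuum model of acetonitrile: a change of +1.0 kcal/mol.

With 208 steps of this class counted, this change of model moves the barrier by +0.9 kcal/mol in the median; +0.4 kcal/mol to +1.4 kcal/mol covers eight of ten steps; this step belongs to those counted and lies within that span.

For a further step that belongs to this class, the barrier in the conductor-like model of acetonitrile plus 0.9 kcal/mol serves as the estimate of the one in the SMD model of acetonitrile; the margin on that is 0.5 kcal/mol (so far does the span reach from its median); the margin takes up the spread of the shift: how near a continuum model comes to a real solvent is another matter; more than half of the median shift is margin here (0.5 kcal/mol of 0.9 kcal/mol): the direction carries to a further step, the size much less so.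

For the step at hand, 21.8 kcal/mol plus 0.9 kcal/mol gives 22.7 kcal/mol, beside 22.8 kcal/mol computed in the SMD model of acetonitrile; the gap, 0.1 kcal/mol, lies inside the margin; the barrier in the conductor-like model of acetonitrile, left as it is, lies 1.0 kcal/mol from the value computed in the SMD model of acetonitrile.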